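Before I look at any computed figure I read the two partners as drawn. The azide `Fc1cccc([N:7]=[N+:4]=[N-:5])c1` has a fluorophenyl ring on N7, with the fluorine meta to the azide. N4 is the middle nitrogen and N5 the terminal one, with nothing further attached to it. The alkyne `FC(F)(F)C[C:8]#[CH:1]` is a terminal alkyne: C1 carries a hydrogen, while C8 carries a methylene joined to a trifluoromethyl group. The trifluoroethyl group therefore stands directly on a reacting carbon, and the aryl ring stands directly on a reacting nitrogen.

Each end of the azide can bond to either end of the alkyne, so a five-membered ring can close in two ways. One way is `Fc1cccc([N:7]=[N+:4]=[N-:5])c1.FC(F)(F)C[C:8]#[CH:1]>>Fc1cccc(-[n:7]2[n:4][n:5][cH:1][c:8]2CC(F)(F)F)c1`, the substituted carbon at substituted nitrogen path: N7-C8 forms and N5-C1 forms, and the trifluoroethyl group ends up on the ring carbon beside the nitrogen that bears the aryl ring. The other way is `Fc1cccc([N:7]=[N+:4]=[N-:5])c1.FC(F)(F)C[C:8]#[CH:1]>>Fc1cccc(-[n:7]2[n:4][n:5][c:8](CC(F)(F)F)[cH:1]2)c1`, the substituted carbon at terminal nitrogen path: N7-C1 forms and N5-C8 forms, and the ring carbon beside the aryl-bearing nitrogen carries a hydrogen.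

The forecaster mistook N5 for the more nucleophilic end, which in an azide is the substituted nitrogen, here N7. It reasoned that the trifluoroethyl group on C8 would polarize the triple bond and leave C1 the more positive carbon. The forecaster thought that pairing N5 with C1 should favour the path that makes that bond. The forecaster judged that the trifluoroethyl group beside the aryl ring on that path would add a slight penalty. The forecaster expected that the substituted carbon at substituted nitrogen path would have the lower barrier.

For the energies that come now, unless the sentence names something else, read every energy as electronic energy at ωB97M-V/def2-TZVP on geometries from B3LYP-D3(BJ)/def2-SVP in the gas phase and every barrier as measured from the separated molecules. The blind forecast that the substituted carbon at substituted nitrogen path would have the lower barrier does not hold: the barrier in electronic energy above the separated molecules at ωB97M-V/def2-TZVP//B3LYP-D3(BJ)/def2-SVP in the gas phase on the substituted carbon at substituted nitrogen path, 19.5 kcal/mol, and that on the substituted carbon at terminal nitrogen path, 19.4 kcal/mol, are about the same.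

Next come the saddle points themselves, and how far the forming bonds have come. The bond orders are of Wiberg's kind, in the IAO basis, at B3LYP-D3(BJ)/def2-SVP. Take the substituted carbon at substituted nitrogen path: N7-C8 at the transition state of the substituted carbon at substituted nitrogen path, 2.25 Å, is longer than N5-C1, 2.09 Å. In terms of bond order, N7-C8 has made 20% of its change in bond order at the transition state of the substituted carbon at substituted nitrogen path, and N5-C1 has made 25% of its change in bond order.

Turning to the substituted carbon at terminal nitrogen path, N7-C1 at the transition state of the substituted carbon at terminal nitrogen path, 2.20 Å, is longer than N5-C8, 2.15 Å. Here N7-C1 has made 22% of its change in bond order at the transition state of the substituted carbon at terminal nitrogen path, and N5-C8 has made 23% of its change in bond order. At the transition state of the substituted carbon at terminal nitrogen path, N5-C8 and N7-C1 are about equally far along. Across the pair, the transition state is early in both paths.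

With both saddle points in view, the question returns to the gap between them. The barrier in electronic energy above the separated molecules at ωB97M-V/def2-TZVP//B3LYP-D3(BJ)/def2-SVP in the gas phase of the substituted carbon at terminal nitrogen path and that of the substituted carbon at substituted nitrogen path lie 0.1 kcal/mol apart, which counts as about the same. The substituted carbon at terminal nitrogen path and the substituted carbon at substituted nitrogen path lie too close to name a winner.

As for the two ring products, the reaction energy in electronic energy between the separate, relaxed molecules of the two sides at ωB97M-V/def2-TZVP//B3LYP-D3(BJ)/def2-SVP in the gas phase on the substituted carbon at substituted nitrogen path, -71.1 kcal/mol, is higher than that on the substituted carbon at terminal nitrogen path, -73.3 kcal/mol. A second pair of barriers completes the comparison: the barrier in electronic energy above the separated molecules at B3LYP-D3(BJ)/def2-SVP in the gas phase on the substituted carbon at substituted nitrogen path, 13.5 kcal/mol, and that on the substituted carbon at terminal nitrogen path, 13.7 kcal/mol, are about the same.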